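In `COc1cccc([C:6](=[CH2:1])[CH2:7][S@+:9](C)[CH2-:5])c1>>COc1cccc([C:6]([CH2:1][CH2:5][S:9]C)=[CH2:7])c1`, C1-C5 forms. In the same step, C7-S9 breaks. S9 carries a methyl group, the methylene C5 and the allylic methylene C7; it bears the formal positive charge and C5 bears the formal negative one. C6 carries the methoxyphenyl ring and stands between C1 and C7. In the product C5 is bonded to both S9 and C1, and S9 is a neutral sulfur that still holds its methyl group. The carbon-carbon double bond changes place: C1-C6 drops to a single bond and C6-C7 rises to a double bond. As drawn, from left to right, this step is a [2,3]-sigmatropic rearrangement of an allylic sulfonium or ammonium ylide. At the saddle point the reacting atoms form a ring of five atoms. The saddle point and the minima on both sides were optimised at B3LYP-D3(BJ)/def2-SVP, and every other level named below is a single point on those geometries. How high is the barrier on these structures, how much energy separates reactant and product, and how far do the numbers differ from level to level? Here the level is B3LYP-D3(BJ)/def2-SVP in the gas phase, energies are told in electronic energy and a barrier is measured from the reactant at its lowest located minimum, save where something else is named. For the passage over the saddle point, the calculation gives a 2.9 kcal/mol barrier at B3LYP-D3(BJ)/def2-SVP in the gas phase, in electronic energy, above the reactant at its lowest located minimum. The full step from reactant to product carries a -55.1 kcal/mol reaction energy at B3LYP-D3(BJ)/def2-SVP in the gas phase, in electronic energy, between the reactant and the product, each at its lowest located minimum.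

One single point uses PBE0-D3(BJ)/def2-TZVP. For the saddle point it yields a 5.2 kcal/mol barrier at PBE0-D3(BJ)/def2-TZVP//B3LYP-D3(BJ)/def2-SVP in the gas phase, in electronic energy, above the reactant at its lowest located minimum. The full step comes out with a -50.1 kcal/mol reaction energy at PBE0-D3(BJ)/def2-TZVP//B3LYP-D3(BJ)/def2-SVP in the gas phase, in electronic energy, between the reactant and the product, each at its lowest located minimum. With B3LYP-D3(BJ)/def2-SVP as the reference, PBE0-D3(BJ)/def2-TZVP//B3LYP-D3(BJ)/def2-SVP gives a barrier, counted from the reactant at its lowest located minimum, that is 2.3 kcal/mol higher, in electronic energy in the gas phase. The basis set stays and the functional changes with ωB97M-V/def2-TZVP. This single point returns a 6.4 kcal/mol barrier at ωB97M-V/def2-TZVP//B3LYP-D3(BJ)/def2-SVP in the gas phase, in electronic energy, above the reactant at its lowest located minimum. Its figure for the full step is a -54.2 kcal/mol reaction energy at ωB97M-V/def2-TZVP//B3LYP-D3(BJ)/def2-SVP in the gas phase, in electronic energy, between the reactant and the product, each at its lowest located minimum. With B3LYP-D3(BJ)/def2-SVP as the reference, ωB97M-V/def2-TZVP//B3LYP-D3(BJ)/def2-SVP gives a barrier, counted from the reactant at its lowest located minimum, that is 3.5 kcal/mol higher, in electronic energy in the gas phase. The remaining level, ωB97X-D/6-311+G(d,p), brings another functional and another basis set. Its single point gives a 6.2 kcal/mol barrier at ωB97X-D/6-311+G(d,p)//B3LYP-D3(BJ)/def2-SVP in the gas phase, in electronic energy, above the reactant at its lowest located minimum. For the full step it has a -58.7 kcal/mol reaction energy at ωB97X-D/6-311+G(d,p)//B3LYP-D3(BJ)/def2-SVP in the gas phase, in electronic energy, between the reactant and the product, each at its lowest located minimum. With B3LYP-D3(BJ)/def2-SVP as the reference, ωB97X-D/6-311+G(d,p)//B3LYP-D3(BJ)/def2-SVP gives a barrier, counted from the reactant at its lowest located minimum, that is 3.3 kcal/mol higher, in electronic energy in the gas phase.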